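Start at the reactant end of the path, with the molecule as drawn, `COC(OC)/[CH:7]=[CH:6]/[CH2:5][N:3]=[N+:9]=[N-:2]`. Read it from the azide end. N3 is the nitrogen joined to the methylene carbon C5, N9 is the middle nitrogen, and N2 is the outer one. C5 is joined to C6, C6 carries a double bond to C7, and C7 is joined to the carbon that holds two methoxy groups. N9 carries the positive charge and N2 the negative one.

The step as a whole is written `COC(OC)/[CH:7]=[CH:6]/[CH2:5][N:3]=[N+:9]=[N-:2]>>COC(OC)[C@H:7]([CH:6]=[CH2:5])[N:2]=[N+:9]=[N-:3]`. As drawn, from left to right, this step is a [3,3]-sigmatropic shift of an allylic azide (Winstein rearrangement).

Now compare the two sides atom by atom. N2-C7 forms and N3-C5 breaks. C5-C6 rises to a double bond and C6-C7 drops to a single bond, so the alkene now lies between C5 and C6. C5 is the outer carbon of a vinyl group on the product side. C7 there carries four different groups: a hydrogen, the vinyl group, the azide and the carbon with the two methoxy groups. The three nitrogens stay in one chain on both sides, with N9 in the middle and still positive. The negative charge stands on N3 in the product, and N2 is the nitrogen on carbon. So the chain has turned end for end: the atom at the outer end of the azide in the reactant is the atom bound to carbon in the product.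

The drawings give the bonds; energies come from the calculation. Barriers are counted from the minimum at the reactant end of the path; unless something else is named they are given in electronic energy, in the gas phase, at B3LYP-D3(BJ)/def2-SVP. Charges are IAO charges and bond orders are Wiberg bond orders in the IAO basis.

With N2-C7 and N3-C5 in view, at 23% of the stretch of the path in which the bonds change the electronic energy at B3LYP-D3(BJ)/def2-SVP in the gas phase is 16.6 kcal/mol above the minimum at the reactant end of the path, with N2-C7 at 2.37 Å (bond order 0.12), N3-C5 at 1.70 Å (0.74).

Where does the transition state lie? The transition state comes at 52% of the stretch of the path in which the bonds change. How far have the bond changes come there? Judged by how far the bond changes have come at the transition state, 51% on average (under 40% early, over 60% late), the transition state is central; the per cent of the stretch says where it lies on the way, which is another measure. How high does it stand? The calculation gives a 24.4 kcal/mol barrier in electronic energy above the minimum at the reactant end of the path at B3LYP-D3(BJ)/def2-SVP in the gas phase. Next to that stands a 26.9 kcal/mol barrier in electronic energy above the minimum at the reactant end of the path at ωB97M-V/def2-TZVP//B3LYP-D3(BJ)/def2-SVP in the gas phase.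

Back to N2-C7 and N3-C5 in the calculation: at 100% of the stretch of the path in which the bonds change the electronic energy at B3LYP-D3(BJ)/def2-SVP in the gas phase is 8.8 kcal/mol above the minimum at the reactant end of the path, with N2-C7 at 1.55 Å (bond order 0.86), N3-C5 at 2.69 Å (0.04). The point at 100% of that stretch is not the path's end: its energy stands 7.3 kcal/mol above the minimum at the product end of the path. The step has a reaction energy in electronic energy between the minima at the two ends of the path at B3LYP-D3(BJ)/def2-SVP in the gas phase that comes to 1.5 kcal/mol.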